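A: Read the drawn structures before anything else. In `NC(N)(N)[CH:9]([C-:1]=[NH2+:7])[OH:6]` the carbon C9 carries the hydroxyl oxygen O6, a hydrogen, the formally negative carbon C1 and the triaminomethyl group. C1 is double-bonded to N7, which bears the formal positive charge.

B: And the second member?

A: `CC[CH:9]([C-:1]=[NH2+:7])[OH:6]`. An ethyl group stands on C9 where the triaminomethyl group stood, and nothing else is changed.

B: Where does that put the varied group relative to the reacting atoms?

A: On C9 itself, an atom that gives up a bond. Between reactant and product C9-O6 breaks and C1-O6 forms, and the three atoms C1, C9 and O6 make up the ring at the saddle point. The products are `NC(N)(N)/[CH:9]=[C:1](/[OH:6])[NH2:7]` and `CC/[CH:9]=[C:1](/[OH:6])[NH2:7]`, both drawn without formal charges.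

B: What would one expect from the structures alone?

A: The forecaster reasoned that C9 would take on negative character as the bond to oxygen is lost. It thought that an ethyl group should do nothing special for such a carbon. The forecaster argued that the three nitrogen atoms would pull electron density away from C9 and that the neighbouring carbon-nitrogen bonds could accept some of it. It reasoned that the amino hydrogens might also sit close to the migrating oxygen and help it. The forecaster concluded that the triaminomethyl member should have the advantage by a moderate margin.

B: Then we need energies, with their convention stated.

A: For the convention, what follows is electronic energy at B3LYP-D3/TZVP in the gas phase wherever nothing else is named, with each barrier counted from the reactant as the data set optimised it on its own. The energies are the RGD1 data set's own, at B3LYP-D3/TZVP; the set assigned each saddle point to its reaction with a trained classifier and reports no path followed from any of them at a DFT level; bond orders and charges are ours, at B3LYP-D3(BJ)/def2-SVP on the data set's geometries.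

B: What does the exchange on C9 do to the barrier?

A: The calculation gives a plain difference: the barrier in electronic energy at B3LYP-D3/TZVP in the gas phase (above the reactant as the data set optimised it on its own) of the ethyl member lies 2.0 kcal/mol below that of the triaminomethyl member.

B: Now the two saddle points. With the group on C9, I would ask about C9-O6 and then about C1-O6.

A: A word on terms: by bond order is meant the Wiberg bond order in the IAO basis, at B3LYP-D3(BJ)/def2-SVP on the data set's geometries. On both bonds the calculation finds that the two members are about the same in the mean share of their change in bond order that the two forming and breaking bonds have made, the share of its change in bond order that C1-O6 has made, the share of its change in bond order that C9-O6 has made and the synchronicity, all at the transition state.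

B: And the position of the saddle point between the two sides?

A: According to the calculation, the transition state is central in both members.

B: How do the two products compare in energy with their reactants?

A: On that the calculation finds that the reaction energy in electronic energy at B3LYP-D3/TZVP in the gas phase (between the molecules of the two sides, each as the data set optimised it on its own) for the ethyl member, -33.6 kcal/mol, is higher than that for the triaminomethyl member, -35.6 kcal/mol.

B: That leaves the forecast. Which member, and what gap?

A: On the member: the blind forecast that the triaminomethyl member would have the lower barrier does not hold: the barrier in electronic energy at B3LYP-D3/TZVP in the gas phase (above the reactant as the data set optimised it on its own) for the ethyl member, 49.5 kcal/mol, is lower than that for the triaminomethyl member, 51.5 kcal/mol.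

B: And on the size of the gap: the blind forecast of 4.0 kcal/mol for the gap by which the triaminomethyl member would lie below the other, both barriers taken in electronic energy at B3LYP-D3/TZVP in the gas phase (above the reactant as the data set optimised it on its own), came out 6.0 kcal/mol too large.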